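Start with what sits where, before any energy comes in. Look at `[CH:3]#[N+:4][NH-:9]`. It is a chain of three atoms. C3 at one end carries a single hydrogen, N4 in the middle is drawn with a plus sign and carries no hydrogen, and N9 at the other end carries a hydrogen and is drawn with a minus sign. Now look at `[CH2:1]=[CH:2]B(OC)OC`. Its double bond joins C2 to C1. C2 carries one hydrogen and the boron atom with its two methoxy groups, and C1 is a bare methylene end.

Which atoms are going to meet? You have two ends on the chain and two carbons on the alkene, and each end needs a carbon, so there are two ways to pair them. Pairing C3 with C1 and N9 with C2 gives the substituted carbon at nitrogen path: `[CH:3]#[N+:4][NH-:9].COB(OC)[CH:2]=[CH2:1]>>COB(OC)[C@@H:2]1[NH:9][N:4]=[CH:3][CH2:1]1`. There C3-C1 forms and N9-C2 forms, and the boron-bearing carbon ends up bonded to nitrogen in `COB(OC)[C@H:2]1[CH2:1][CH:3]=[N:4][NH:9]1`. Pairing C3 with C2 and N9 with C1 gives the substituted carbon at carbon path: `[CH:3]#[N+:4][NH-:9].COB(OC)[CH:2]=[CH2:1]>>COB(OC)[C@H:2]1[CH:3]=[N:4][NH:9][CH2:1]1`. There C3-C2 forms and N9-C1 forms, and the boron-bearing carbon ends up bonded to C3 in `COB(OC)[C@H:2]1[CH:3]=[N:4][NH:9][CH2:1]1`. On both paths C1-C2 drops to a single bond and C3-N4 drops to a double bond. Each product holds a ring of five atoms.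

Which pairing should have the lower barrier, judged from the structures alone? The forecaster reasoned that the highest occupied orbital of the chain would have its largest lobe on C3. It reasoned that the boron group would act as a weak acceptor through its empty orbital. It reasoned that this would place the largest coefficient of the alkene's empty orbital on C1. The forecaster reasoned that the two largest lobes should meet, joining C3 to C1 and N9 to C2. The forecaster expected that the substituted carbon at nitrogen path would have the lower barrier.

Barriers are counted from the separated molecules; unless something else is named they are given in electronic energy, in the gas phase, at ωB97M-V/def2-TZVP//B3LYP-D3(BJ)/def2-SVP. The blind forecast that the substituted carbon at nitrogen path would have the lower barrier does not hold: the barrier in electronic energy above the separated molecules at ωB97M-V/def2-TZVP//B3LYP-D3(BJ)/def2-SVP in the gas phase on the substituted carbon at nitrogen path, 4.5 kcal/mol, and that on the substituted carbon at carbon path, 3.5 kcal/mol, are about the same.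

How far apart do the two barriers lie? The barrier in electronic energy above the separated molecules at ωB97M-V/def2-TZVP//B3LYP-D3(BJ)/def2-SVP in the gas phase of the substituted carbon at carbon path and that of the substituted carbon at nitrogen path lie 1.0 kcal/mol apart, which counts as about the same. The substituted carbon at carbon path and the substituted carbon at nitrogen path lie too close to name a winner.

What do the two transition states look like? In each of them the reacting atoms form a ring of five atoms: C1, C2, C3, N4 and N9. To compare them you need two terms, and here by bond order is meant the Wiberg bond order in the IAO basis, by charge the IAO charge, at B3LYP-D3(BJ)/def2-SVP. Where on the path do they stand? The transition state is early in both paths. How far have the forming bonds come, and what do the end atoms of the chain carry? The two paths are about the same in the mean share of their change in bond order that the two forming bonds have made, the charge on C3 and the charge on N9, all at the transition state.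

You now know what the two paths share. What remains to tell them apart? Take the synchronicity, a single figure for each transition state. The synchronicity at the transition state of the substituted carbon at nitrogen path, 0.80, is smaller than that at the transition state of the substituted carbon at carbon path, 0.88.

Now look at the alkene carbons, where the boron group sits on C2 on either path. You find C1 with a charge of -0.27 e at the transition state of the substituted carbon at nitrogen path and C2 with a charge of -0.27 e. Beside these stand C2 with a charge of -0.30 e at the transition state of the substituted carbon at carbon path and C1 with a charge of -0.23 e.

And the products at the end of each path? The reaction energy in electronic energy between the separate, relaxed molecules of the two sides at ωB97M-V/def2-TZVP//B3LYP-D3(BJ)/def2-SVP in the gas phase on the substituted carbon at nitrogen path, -65.6 kcal/mol, and that on the substituted carbon at carbon path, -66.0 kcal/mol, are about the same.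

Take one last look at the two barriers, this time from the method that supplied the structures. The barrier in electronic energy above the separated molecules at B3LYP-D3(BJ)/def2-SVP in the gas phase on the substituted carbon at nitrogen path, 0.7 kcal/mol, and that on the substituted carbon at carbon path, 0.1 kcal/mol, are about the same.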